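The bonds that form and break belong to this step, in which an aryl ketone meets an iron hydride: `COc1ccc([C:6](C[C@@H]2NC(=O)/C(=C(/C)O)C2=O)=[O:2])cc1.[FeH2:1]<-1<-2(<-[NH:7](CC[P:9]2(C(C)C)C(C)C)CC[P:8]1(C(C)C)C(C)C)<-[C-]#[O+]>>COc1ccc([C@@H:6](C[C@@H]2NC(=O)/C(=C(/C)O)C2=O)[O-:2])cc1.[FeH+:1]<-1<-2(<-[C-]#[O+])<-[P:9](C(C)C)(C(C)C)CC[NH:7]1CC[P:8]2(C(C)C)C(C)C`. By the drawing, C6-H1a forms while Fe1-H1a breaks. The step is the shift of a hydride from a pincer complex of iron to a carbonyl group, as far as the ion pair. At the start the two molecules make up a single complex. A neural network potential named OrbMol v2 gave the energies and coordinates. At the start Fe1 carries carbon monoxide and an amine pincer with two diisopropylphosphino arms. Beside these ligands, Fe1 carries H1a and H1b as hydrides, N7 carries H7, and ethylene links join N7 to P8 and to P9. In the organic partner, C6 bears O2, a methoxyphenyl group and a methylene link to a five-membered lactam ring with a hydroxyethylidene group. The drawn end form pairs an alkoxide at O2 with a cationic iron centre, and C6 becomes a stereocentre.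

The drawing leaves several matters open. Does H1a part entirely from Fe1 once C6 holds it? Does H7 cross to O2, and do the ions drift apart? Which spin state carries the step?

Bond lengths at the start and the end are left out, as too few were checked. C6-H1a is 1.62 Å at the transition state, and at the transition state Fe1-H1a measures 1.66 Å. At the saddle point O2···H7 is 1.86 Å, and N7-H7 is 1.03 Å at the saddle point. O2-C6 is 1.25 Å in the transition state, and Fe1-H1b measures 1.54 Å at the saddle point. Fe1-P9 is 2.24 Å in the transition structure, and at the saddle point Fe1-P8 comes to 2.19 Å. The drawing omits it, but at the end H1a is still held by Fe1 as well. At the end H7 is still on N7 and holds O2, and the two ions lie together as a pair.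

OrbMol v2 aims to copy ωB97M-V/def2-TZVPD, and a small network taught at that level on like steps corrected its electronic energies. All three points were calculated with paired spins, as a singlet. Barriers are counted from the starting form, in gas-phase electronic energy. The step takes a climb of 7.5 kcal/mol to the saddle point. The barrier is counted from a single conformer and arrangement of the partners, and a lower one is not ruled out. Counted from the start, the final form is 3.1 kcal/mol higher. Electronic energies include no zero-point energy, and a hydrogen moves in this step.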